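`Cc1c[c:6]2c(cc1F)[c:7]([C:5](=[O:2])[O-:9])[n:4][o:1]2`

Trust the drawing first and nothing else yet. The reactant is a benzene ring fused to a five-membered ring, and the benzene ring carries a methyl group and a fluorine. In that second ring, C7 carries the carboxylate group: C5 is its carbon, O2 and O9 are its oxygens, and the drawing places the negative charge on O9. N4 is bonded to C7 and to O1, and O1 is bonded in turn to C6, a carbon shared by both rings. Only C7 stands between C5 and N4.

The reaction as drawn is `Cc1c[c:6]2c(cc1F)[c:7]([C:5](=[O:2])[O-:9])[n:4][o:1]2>>Cc1c[c:6]([O-:1])c([C:7]#[N:4])cc1F.[C:5](=[O:2])=[O:9]`. The step drawn here, read from left to right, is a Kemp decarboxylation, in which a 1,2-benzisoxazole-3-carboxylate loses carbon dioxide as the N-O bond breaks, drawn as one step. Read across the arrow, the drawing asks for two bonds to break, C5-C7 and N4-O1. On the right, O1 carries the negative charge and stays on C6, C7 and N4 make up the cyano group, and C5 leaves with O2 and O9 as carbon dioxide. The drawing alone is silent on the sequence, on the height of the climb and on where the transition state stands. So the path has to be questioned, bond by bond.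

Here the level is B3LYP-D3(BJ)/ma-def2-SVP (with p functions on hydrogen) in a conductor-like polarizable continuum model of acetonitrile, energies are told in electronic energy and a barrier is measured from the minimum at the reactant end of the path, save where something else is named; the geometries were optimised in that medium too. By bond order is meant the Wiberg bond order in the IAO basis. The path has a single stage.

Do C5-C7 and N4-O1 give way together, or one after the other? Along the path N4-O1 changes before C5-C7. By which point of the stretch has each bond made half of its change? N4-O1 has made half of its change by 44% of the stretch of the path in which the bonds change, and C5-C7 has made half of its change by 59% of that stretch.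

What do the lengths of C5-C7 and N4-O1 say at the middle of the stretch? Once 50% of the stretch of the path in which the bonds change lies behind, the electronic energy at B3LYP-D3(BJ)/ma-def2-SVP (with p functions on hydrogen) in a conductor-like polarizable continuum model of acetonitrile has come to 21.1 kcal/mol above the minimum at the reactant end of the path; C5-C7 measures 1.75 Å (bond order 0.58), N4-O1 measures 2.05 Å (0.45).

And where does the transition state lie? The transition state comes at 56% of the stretch of the path in which the bonds change. How do C5-C7 and N4-O1 compare there, one against the other? At the transition state, C5-C7 is less advanced than N4-O1. Does that make the transition state early, central or late? The two breaking bonds have made 57% of their change in bond order at the transition state, on average: by that measure (under 40% early, over 60% late) it is central; where it lies on the way, in per cent of the stretch, is another measure. How high is it, then? The climb comes out as a 21.5 kcal/mol barrier at B3LYP-D3(BJ)/ma-def2-SVP (with p functions on hydrogen) in a conductor-like polarizable continuum model of acetonitrile, in electronic energy, above the minimum at the reactant end of the path. Beside it stands a 29.5 kcal/mol barrier at ωB97M-V/def2-TZVP//B3LYP-D3(BJ)/ma-def2-SVP (with p functions on hydrogen) in a conductor-like polarizable continuum model of acetonitrile, in electronic energy, above the minimum at the reactant end of the path.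

One more look at C5 and N4, where the stretch ends: what remains of C5-C7 and N4-O1? Once 100% of the stretch of the path in which the bonds change lies behind, the electronic energy at B3LYP-D3(BJ)/ma-def2-SVP (with p functions on hydrogen) in a conductor-like polarizable continuum model of acetonitrile has come to 5.4 kcal/mol above the minimum at the reactant end of the path; C5-C7 measures 2.29 Å (bond order 0.07), N4-O1 measures 2.52 Å (0.05). The path goes on beyond the point at 100% of that stretch: the energy there is still 27.5 kcal/mol above the minimum at the product end of the path. The step has a -22.1 kcal/mol reaction energy at B3LYP-D3(BJ)/ma-def2-SVP (with p functions on hydrogen) in a conductor-like polarizable continuum model of acetonitrile, in electronic energy, between the minima at the two ends of the path.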